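`CC(C)(C)[S@@:6](=[O:7])[S:5][CH2:4]c1ccc(Cl)cc1>>CC(C)(C)[S:6][OH:7].Clc1ccc([CH:4]=[S:5])cc1`

`CC(C)(C)[S@:6](=[O:7])[S:5][CH2:4]c1cc(F)cc(F)c1>>CC(C)(C)[S:6][OH:7].Fc1cc(F)cc([CH:4]=[S:5])c1`

The pair shown is made of two reactions of a single class: each time, from left to right as drawn, a syn elimination of a thiosulfinate over five centres, giving a thiocarbonyl compound and a sulfenic acid.

The aryl group on C4 is the single change between the two structures: a 4-chlorophenyl group in the 4-chlorophenyl member, a 3,5-difluorophenyl group in the 3,5-difluorophenyl member. On the left-hand side of each reaction stands one molecule, with a tert-butyl group on S6. S6 is double-bonded to O7 and singly bonded to S5, and S5 is singly bonded to C4, which carries H4, a second hydrogen and the aryl group. On the right-hand side stand two molecules. One is the sulfenic acid, a chain of tert-butyl group, S6, O7 and H4; it is the same molecule in both members. The other is the thiocarbonyl compound, in which C4 carries the aryl group and one hydrogen and is double-bonded to S5. The right-hand side has a new bond, H4-O7, and has lost H4-C4 and S5-S6. C4-S5 rises to a double bond, and S6-O7 drops to a single bond. The changed group is bonded directly to C4, an atom whose bonds change, on the left-hand side and on the right-hand side, where it belongs to the thiocarbonyl compound. Its halogen atoms stand further off: the chlorine of the 4-chlorophenyl member is on the ring carbon opposite the one bonded to C4, and the two fluorines of the 3,5-difluorophenyl member are on the two ring carbons meta to it.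

One definition serves both members: right-hand side less left-hand side, taken between the separate, relaxed molecules of the two sides; the same structures, those optimised at B3LYP-D3(BJ)/def2-SVP, are used at both levels; only the level changes; the reaction energies stay electronic and in the gas phase; lower means further towards the negative; at 1.0 kcal/mol or less apart, two reaction energies are too close to call. At M06-2X/def2-TZVP the 4-chlorophenyl member shows a reaction energy of 16.1 kcal/mol, the 3,5-difluorophenyl member one of 17.6 kcal/mol: a difference of 1.5 kcal/mol, and the 4-chlorophenyl member lies lower. Taken at ωB97M-V/def2-TZVP, the reaction energy is 18.1 kcal/mol in the 4-chlorophenyl member's case and 19.6 kcal/mol in the 3,5-difluorophenyl member's; the difference comes to 1.5 kcal/mol, and the lower value belongs to the 4-chlorophenyl member. Subtracting the 4-chlorophenyl member's reaction energy from the 3,5-difluorophenyl member's gives the energy of a formal exchange: the 3,5-difluorophenyl member's reaction forwards, the 4-chlorophenyl member's backwards. As the level changes, the 4-chlorophenyl member's reaction energy shifts by +2.0 kcal/mol, the 3,5-difluorophenyl member's by +2.0 kcal/mol: the difference stays at +1.5 kcal/mol, the same to the tenth. Within the class (82 counted pairs from 64 reactions), a pair's difference changes by a median of 0.3 kcal/mol, against 1.5 kcal/mol for a reaction energy alone, both as sizes; in eight pairs out of ten the change is 0.7 kcal/mol or less; of 60 pairs with a lower member at M06-2X/def2-TZVP, that member is still the lower at ωB97M-V/def2-TZVP in 54, the other one in none, and the call is too close in 6; this pair is one of the pairs counted for the class. For a pair of the class that was not counted, the difference at M06-2X/def2-TZVP is kept as the estimate at ωB97M-V/def2-TZVP, with 0.7 kcal/mol either way covering eight cases out of ten; in 54 of the 60 ranked pairs the lower member stays the same; for a single reaction energy the median shift is 1.5 kcal/mol: at least twice a difference's 0.3 kcal/mol; agreement between the two settings is counted; the accuracy of either level is a separate matter. In this pair the difference is the same to the tenth at both settings, within the rule's 0.7 kcal/mol; the ranking is the same both times: the 4-chlorophenyl member lies lower at M06-2X/def2-TZVP and at ωB97M-V/def2-TZVP.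

How often such an estimate holds was counted on some computed cases of the class; for further cases it may hold less often.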